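`N[CH2:4][CH2:3][C:6]#[C:7][NH2:1]`

I begin with the bonds. C4-C6 forms. C4-C3 breaks. I write the whole step down as `N[CH2:4][CH2:3][C:6]#[C:7][NH2:1]>>N[CH2:4][C:6]([C-:7]=[NH2+:1])=[CH2:3]` and read it atom by atom.

In the reactant `N[CH2:4][CH2:3][C:6]#[C:7][NH2:1]` the chain is plain to see. C7 carries the amino nitrogen N1 and is triply bonded to C6. C6 holds C3, and C3 holds C4, which bears the other amino group. In the product `N[CH2:4][C:6]([C-:7]=[NH2+:1])=[CH2:3]` the aminomethyl carbon C4 is attached to C6, and C3 is left as a terminal methylene. As drawn, C3-C6 rises to a double bond. As drawn, C7-C6 drops to a single bond. As drawn, N1-C7 rises to a double bond, with a formal negative charge on C7 and a formal positive charge on N1.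

So C4 shifts from one carbon to its neighbour. At the saddle point three of the labelled atoms form a ring: C3, C4 and C6. N1-C7 changes too, and it lies outside that ring.

The saddle point and the minima on both sides were optimised at B3LYP-D3(BJ)/def2-SVP. The two other levels are single points on those geometries. I need my convention fixed: energies are given in electronic energy at B3LYP-D3(BJ)/def2-SVP in the gas phase, unless something else is named, and a barrier is counted from the minimum at the reactant end of the path.

What is open? How high is the barrier for this carbon shift? What does leaving the geometry's own level do to the number?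

I take the shifts before the barriers. I keep the same basis set and go to the plain version of the method: in electronic energy in the gas phase, the change from B3LYP-D3(BJ)/def2-SVP to B3LYP/def2-SVP//B3LYP-D3(BJ)/def2-SVP raises the barrier, counted from the minimum at the reactant end of the path, by 1.2 kcal/mol.

Then I go to the third level: in electronic energy in the gas phase, the change from B3LYP-D3(BJ)/def2-SVP to ωB97M-V/def2-TZVP//B3LYP-D3(BJ)/def2-SVP raises the barrier, counted from the minimum at the reactant end of the path, by 6.5 kcal/mol.

Now I set the barriers themselves side by side, in the same order of levels: the barrier in electronic energy above the minimum at the reactant end of the path in the gas phase, always with the saddle point and the minima on both sides as optimised at B3LYP-D3(BJ)/def2-SVP, comes to 70.0 kcal/mol at B3LYP-D3(BJ)/def2-SVP, 71.2 kcal/mol at B3LYP/def2-SVP and 76.5 kcal/mol at ωB97M-V/def2-TZVP.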